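What happens, bond by bond, in the step `[CH:7]#[N+:6][CH2-:2].C[C:4](C)=[CH:8]C(F)(F)F>>C[C:4]1(C)[CH2:2][N:6]=[CH:7][C@H:8]1C(F)(F)F`?

Look first at the groups on the reacting atoms. C4 bears two methyl groups and C8 bears the trifluoromethyl group, and a double bond joins these two carbons. On the other molecule, C7 carries one hydrogen and a triple bond to N6. N6 is also bonded to C2, a methylene end with a formal negative charge, while N6 itself has a formal positive charge.

Partner A is `[CH:7]#[N+:6][CH2-:2]`, which bears C2, N6 and C7, and partner B is `C[C:4](C)=[CH:8]C(F)(F)F`, which bears C4 and C8.

The step drawn here, read from left to right, is a 1,3-dipolar cycloaddition of a nitrile ylide to an alkene.

Reading the two sides of the drawing, two bonds form, C7-C8 and C2-C4, while C8-C4 drops to a single bond and N6-C7 drops to a double bond. The product holds a ring of five atoms: C4, C2, N6, C7 and C8.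

Now think from the structures alone. The forecaster reasoned that C2 would be the carbanion-like end of the dipole, with the bulk of its highest occupied orbital there, but this is probably mistaken, since in a simple nitrile ylide that orbital is usually larger on the nitrile carbon, here C7. From its premise about C2, the forecaster reasoned that C7 would be the weaker end. The forecaster argued that the inductive pull of the trifluoromethyl group would put the largest accepting coefficient on the remote carbon C4. On that reasoning, the pairing of C2 with C4 should dominate, so C2-C4 should be the bond further along. The two methyl groups on C4 should push that distance out somewhat, but the forecaster judged that the bond would still be the shorter one. C7-C8 should lag and stay long. The forecaster reasoned from a small frontier-orbital gap that the intrinsic barrier would be low, and it expected the methyl groups and the trifluoromethyl group to add some cost.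

Now go to the saddle point. The optimised structure has 2.42 Å for C7-C8 and 2.46 Å for C2-C4 at the transition state. The forecast of 2.45 Å for C7-C8 proved 0.03 Å too long, which counts as a hit. The forecast of 2.25 Å for C2-C4 proved 0.21 Å too short.

How far has each new bond come? One convention for what comes next: charges are IAO charges and bond orders are Wiberg bond orders in the IAO basis, at B3LYP-D3(BJ)/def2-SVP. The saddle point carries a C7-C8 bond order of 0.23 at the transition state and a C2-C4 bond order of 0.24. C7-C8 stands at 23% of its change in bond order, and C2-C4 stands at 25% of its change in bond order. The blind forecast that C2-C4 would be further along than C7-C8 at the transition state does not hold: C2-C4 and C7-C8 are about equally far along at the transition state. Of the bonds already present, the calculation gives a C8-C4 bond order of 1.59 at the transition state and an N6-C2 bond order of 1.44.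

What does the whole path look like? The path runs in one stage, and along the path C2-C4 and C7-C8 change together. Placing the saddle point on that path, on average the two forming bonds stand at 24% of their change in bond order at the transition state, and this is an early transition state.

Which partner gives electrons? Partner A has given up 0.13 e of charge at the transition state, and partner B has taken up 0.13 e of charge at the transition state.

Energies come next, and for them, unless the sentence names something else, read every energy as electronic energy at ωB97M-V/def2-TZVP on geometries from B3LYP-D3(BJ)/def2-SVP in the gas phase and every barrier as measured from the separated molecules. What does it cost to bend each partner into shape? The electronic distortion energy of partner A at B3LYP-D3(BJ)/def2-SVP in the gas phase, 11.4 kcal/mol, is larger than that of partner B, 6.8 kcal/mol. Against that cost stands an electronic interaction energy of -14.0 kcal/mol between the two distorted partners at the transition state at B3LYP-D3(BJ)/def2-SVP in the gas phase.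

How high is the climb, then? The calculation gives a barrier of 7.8 kcal/mol in electronic energy above the separated molecules at ωB97M-V/def2-TZVP//B3LYP-D3(BJ)/def2-SVP in the gas phase. The blind forecast of 8.0 kcal/mol for the barrier in electronic energy above the separated molecules at ωB97M-V/def2-TZVP//B3LYP-D3(BJ)/def2-SVP in the gas phase proved 0.2 kcal/mol too high, which counts as a hit.

Where does the step end? The ring closes with a -74.9 kcal/mol reaction energy in electronic energy between the separate, relaxed molecules of the two sides at ωB97M-V/def2-TZVP//B3LYP-D3(BJ)/def2-SVP in the gas phase.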